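`O=[CH:1][C@:8]1([CH2:2][OH:5])CN1`

The ring carbon C8 of the aziridine `O=[CH:1][C@:8]1([CH2:2][OH:5])CN1` carries a formyl group and a hydroxymethyl group, and the reaction as drawn is `O=[CH:1][C@:8]1([CH2:2][OH:5])CN1>>C1N[C:8]1=[CH2:2].O=[CH:1][OH:5]`. A class here gathers steps in which the same bonds change; in this step a carbon-oxygen bond forms, a carbon-carbon bond breaks, a carbon-oxygen bond breaks and a carbon-carbon single bond becomes a double bond; its fellow members are steps that start from one molecule, from two public data sets, recomputed here. Of a structure only the changing bonds, and which of them have an atom in common, decide on membership; 10 non-hydrogen atoms is the largest member's size. The three-membered ring holds C8, one methylene carbon and a nitrogen that bears a hydrogen. C8 has no hydrogen: its four bonds go to the ring nitrogen, to the ring methylene carbon, to C1 and to C2. C1 is the formyl carbon, with one hydrogen and a double bond to its oxygen. C2 is a methylene carbon bearing the hydroxyl oxygen O5, and O5 bears one hydrogen. The chain O5, C2, C8, C1 links the hydroxyl oxygen to the formyl carbon. Across that chain O5-C1 forms, while C8-C1 and O5-C2 break. At the saddle point these reacting atoms form a ring of four atoms. C2-C8 rises to a double bond, which stands outside the ring of the methyleneaziridine `[CH2:2]=[C:8]1CN1`, with C2 as its methylene end. C1 ends up in formic acid `O=[CH:1][OH:5]`, bearing O5 and its hydrogen beside the formyl oxygen. Barriers from the minimum at the reactant end of the path, in electronic energy, in the gas phase, on geometries optimised at B3LYP-D3(BJ)/def2-SVP. At B3LYP/def2-SVP this step's barrier is 69.2 kcal/mol, at B3LYP-D3(BJ)/def2-SVP 69.1 kcal/mol: a move by -0.1 kcal/mol. That move has a median of -0.1 kcal/mol in its class (343 steps computed alike) and runs from -0.8 kcal/mol to +0.4 kcal/mol in eight of ten: this step lies inside that span. A small median move, -0.1 kcal/mol: the allowance is what to mind; take the barrier at B3LYP/def2-SVP of a next step computed alike and add the median of its class; the barrier at B3LYP-D3(BJ)/def2-SVP should lie within 0.7 kcal/mol of that: it held in eight of ten or more of these steps. With nothing added this step's barriers at B3LYP/def2-SVP and at B3LYP-D3(BJ)/def2-SVP lie 0.1 kcal/mol apart; the class's median added gives a sum of 69.1 kcal/mol, 0.0 kcal/mol away: within the allowance. The 343 steps counted include this step.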